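The drawn reaction, `[C@H]1(CN(c2ccc(cc2C1)C#N)Cc1n(C)cnc1)N([CH2:9])S(=O)(=O)c1ncccc1.C([CH:5]=[CH2:7])#N>>O=S(c1ccccn1)(=O)N([C@@H]1CN(c2c(C1)cc(C#N)cc2)Cc1n(cnc1)C)[CH2:9][CH2:7][CH:5]C#N`, asks for one new bond, C9-C7, and breaks none; C7-C5 becomes single.

The drawing shows an addition of a carbon radical to an alkene that bears an acceptor group.

What sits on these atoms? C9 is a methylene carbon with an unpaired electron, bonded to the sulfonamide nitrogen, which also carries the pyridylsulfonyl group and a ring carbon. C7 is the methylene end of the acrylonitrile.

Which carbon of the alkene does C9 meet? It meets C7, the carbon that bears no cyano group. C5 holds one hydrogen and the cyano group, and in the product C5 is the carbon with the unpaired electron, next to that cyano group.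

How close do C9 and C7 come at the transition state, and how much of the double bond has given way there? The alkene in the acrylonitrile carries C7-C5 of length 1.33 Å at the path's reactant end. For the carbons that join, the computation returns a C9-C7 distance of 2.32 Å in the transition state, alongside C7-C5 at 1.35 Å in the transition state.

What do the two bonds look like once made? The computed structure has C9-C7 at 1.54 Å in the path's last minimum, alongside C7-C5 at 1.49 Å in the path's last minimum.

How high does the barrier lie, and where does the step finish? For the energies, the zero is the complex of the two partners, in gas-phase electronic energy. The origin of both energies and geometries is OrbMol v2, which is a neural network potential. The step faces a 6.1 kcal/mol barrier. On the energy balance, it carries a -24.4 kcal/mol reaction energy between the path's two minima. The start is one located arrangement of the partners, in one conformer, which need not be the lowest. The potential mimics ωB97M-V with def2-TZVPD.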